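Study notes, one step, groups first. The drawing is `O=C1CC[N+:6](=[CH2:3])[N-:8]1.C/[CH:9]=[CH:2]\[N+](=O)[O-]>>C[C@@H:9]1[N:8]2C(=O)CC[N:6]2[CH2:3][C@@H:2]1[N+](=O)[O-]`. C3 is a methylene end, double-bonded to the ring nitrogen N6, which carries the formal positive charge. N8 carries the formal negative charge, and it is bonded to N6 and to the ring carbonyl carbon, all inside a five-membered ring. On the alkene, C2 bears the nitro group and C9 bears a methyl group, and the two groups are cis. The step drawn here, read from left to right, is a 1,3-dipolar cycloaddition of an azomethine imine to an alkene. Two bonds form: C3-C2 and N8-C9. C3-N6 drops to a single bond, and C2-C9 drops to a single bond. The drawn product holds two five-membered rings that share the nitrogen-nitrogen bond.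

What should the climb cost? The forecaster reasoned that delocalization into the ring carbonyl should stabilize the dipole. It also expected the nitro group to activate the alkene strongly. That should put the barrier below that of an unactivated alkene, with some extra cost expected from substitution on both alkene carbons. For the overall energy, the forecaster reasoned that trading two pi bonds for two sigma bonds should be strongly downhill. It expected this to be tempered by the lost delocalization of the dipole and by the adjacent substituents in the new ring.

Now the saddle point, which has endo shape. Unless something else is named, barriers are counted from the separated molecules and given in electronic energy, in the gas phase, at ωB97M-V/def2-TZVP//B3LYP-D3(BJ)/def2-SVP. The calculation gives a 4.4 kcal/mol barrier at ωB97M-V/def2-TZVP//B3LYP-D3(BJ)/def2-SVP in the gas phase, in electronic energy, above the separated molecules. The blind forecast of 12.0 kcal/mol for the barrier in electronic energy above the separated molecules at ωB97M-V/def2-TZVP//B3LYP-D3(BJ)/def2-SVP in the gas phase came out 7.6 kcal/mol too high.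

Now the kinds of energy, one at a time, same saddle point, same zero. First comes a 6.6 kcal/mol barrier at ωB97M-V/def2-TZVP//B3LYP-D3(BJ)/def2-SVP in the gas phase, in electronic energy with zero-point energy, above the separated molecules. Next stands a 5.7 kcal/mol barrier at ωB97M-V/def2-TZVP//B3LYP-D3(BJ)/def2-SVP in the gas phase, in enthalpy, above the separated molecules. Free energy brings a 21.2 kcal/mol barrier at ωB97M-V/def2-TZVP//B3LYP-D3(BJ)/def2-SVP in the gas phase, in free energy (harmonic, 1 atm), above the separated molecules.

A note for myself on low modes: the treatment after Grimme gives each vibration an entropy between that of a harmonic oscillator and that of a free rotor, closer to the rotor the softer the vibration, while zero-point energy and enthalpy stay harmonic. That treatment yields a 20.9 kcal/mol barrier at ωB97M-V/def2-TZVP//B3LYP-D3(BJ)/def2-SVP in the gas phase, in free energy (low modes after Grimme, 1 atm), above the separated molecules. The change of standard state brings a 19.3 kcal/mol barrier at ωB97M-V/def2-TZVP//B3LYP-D3(BJ)/def2-SVP in the gas phase, in free energy (harmonic, 1 M), above the separated molecules, and alongside it a 19.0 kcal/mol barrier at ωB97M-V/def2-TZVP//B3LYP-D3(BJ)/def2-SVP in the gas phase, in free energy (low modes after Grimme, 1 M), above the separated molecules.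

Then the starting point of the count. The other zero is the complex, and there the step needs a 16.5 kcal/mol barrier at ωB97M-V/def2-TZVP//B3LYP-D3(BJ)/def2-SVP in the gas phase, in electronic energy, above the complex of the two partners. The same zero also yields a 19.5 kcal/mol barrier at ωB97M-V/def2-TZVP//B3LYP-D3(BJ)/def2-SVP in the gas phase, in free energy (harmonic, 1 M), above the complex of the two partners. Counted from the complex of the two partners the barrier in electronic energy at B3LYP-D3(BJ)/def2-SVP in the gas phase is 15.4 kcal/mol higher than counted from the separated molecules. Keep basis-set superposition in mind: with a double-zeta basis, partners that sit close use each other's basis functions, so the complex and the saddle point both come out a few kcal/mol too low relative to the separated molecules.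

Last, where the step leads. The path ends with a reaction energy of -33.9 kcal/mol at ωB97M-V/def2-TZVP//B3LYP-D3(BJ)/def2-SVP in the gas phase, in electronic energy, between the minima at the two ends of the path. The geometry calculation has a reaction energy of -28.6 kcal/mol at B3LYP-D3(BJ)/def2-SVP in the gas phase, in electronic energy, between the minima at the two ends of the path. The calculation also gives a reaction energy of -46.0 kcal/mol at ωB97M-V/def2-TZVP//B3LYP-D3(BJ)/def2-SVP in the gas phase, in electronic energy, between the separate, relaxed molecules of the two sides. The blind forecast of -36.0 kcal/mol for the reaction energy in electronic energy between the separate, relaxed molecules of the two sides at ωB97M-V/def2-TZVP//B3LYP-D3(BJ)/def2-SVP in the gas phase came out 10.0 kcal/mol too high.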